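The drawn structures come first: `c1cccc(COC(=O)C[N:1]2C[C@H:5]2C(OC)=O)c1.c12c(C(=O)[N:2]([O:9])C1=O)cccc2>>C(C(OCc1ccccc1)=O)[N:1]1C[C:5]1C(=O)OC.c1cc2c(C(=O)[N:2]([OH:9])C2=O)cc1`. The substrate carries a three-membered ring of one nitrogen and two carbons. C5 is the ring carbon that bears H5 and the ester group, and N1 is the ring nitrogen. In the phthalimide oxyl, O9 is bonded to N2 and carries the unpaired electron. On the right, the former H5 sits on O9 and C5 is a carbon radical.

This is a hydrogen atom transfer to the phthalimide N-oxyl radical.

How hard should this transfer be? The forecaster was given the drawings, the bonds that change, the method and what was asked, but no number. The forecaster judged that the oxyl would be rather stabilised, so the new bond to O9 was expected to be only moderately strong. The forecaster reasoned that the three-membered ring would strengthen the bond to H5. It thought that a radical at C5 would stay pyramidal and overlap poorly with the ester carbonyl. It argued that N1 would also be a weak donor. The forecaster expected polarity to work against the step too; an electrophilic oxyl should prefer a hydridic hydrogen, and the ester group should draw electron density from C5. The forecaster concluded that these factors would raise the barrier for this radical.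

What should the transition state look like? The forecaster pictured a somewhat late transition state, with H5 slightly closer to O9 than to C5. It expected C5-H5 to be stretched.

What does the step cost in energy? Here, barriers are counted from the two partners' complex, in gas-phase electronic energy. The energies and structures were obtained with a neural network potential, OrbMol v2. The potential was fitted to ωB97M-V with def2-TZVPD. The electronic energies were corrected by a small network trained on similar steps at the potential's target DFT level. This step carries a 19.8 kcal/mol reaction energy, from start to end of the path, with the products together as one complex.

What is the barrier? The calculation arrives at a 29.4 kcal/mol barrier. The blind forecast of 19.0 kcal/mol for the barrier came out 10.4 kcal/mol too low. The start is one located arrangement of the partners, in one conformer, which need not be the lowest.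

What do the neighbouring bonds show? The ring bond has C5-N1 at 1.46 Å at the reactant end, C5-N1 at 1.39 Å in the transition structure and C5-N1 at 1.35 Å in the path's last minimum. In the phthalimide part, the computed structures have an N2-O9 distance of 1.25 Å at the reactant end, N2-O9 at 1.33 Å at the saddle point and N2-O9 at 1.37 Å at the end of the path.

Where does H5 stand relative to O9? The product has an H5-O9 distance of 0.98 Å at the end of the path. The saddle point has H5-O9 of length 1.16 Å. The forecast of 1.19 Å for H5-O9 was 0.03 Å too long.

And where does H5 stand relative to C5? The reactant has a C5-H5 separation of 1.08 Å at the reactant end of the path. The computed saddle point has C5-H5 of length 1.37 Å. The guess of 1.33 Å for C5-H5 was 0.04 Å too short. The electronic energies contain no zero-point energy, while a hydrogen moves in this step. The drawing leaves out a hydrogen bond from the former H5 to an ester oxygen (three bonds from N1), present at the end.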